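You asked what this ring pays for its motion, and the answer starts at the drawing: `C[O:11][C@H:8]1[O:2][C@H:13]([CH2:5]OS(=O)(=O)O)[C@@H:9]([OH:3])[C@H:4]([OH:6])[C@H:10]1[O:7][CH2:1]c1ccccc1`. Begin at the benzene ring at the far end, where the methylene carbon C1 leads through O7 onto C10, and C10 is a member of the ring that moves. The step is a tetrahydropyran ring passing out of its chair. That ring runs through C8, C10, C4, C9, C13 and O2, and O2 joins C13 back to C8. A methoxy group sits on C8 through O11, hydroxyl groups sit on C4 and C9, and C13 carries the arm through C5 to the sulfate group. A neural network potential named OrbMol v2 produced energies and structures. O11 on C8 is axial, O7 on C10 is equatorial, O6 on C4 is equatorial, O3 on C9 is equatorial and C5 on C13 is equatorial in the starting chair. The path starts from this chair, which need not be the lower one. From the chair the ring goes over to a twist-boat.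

A forecaster studied this drawing and the motion, and reasoned from those alone. The forecaster saw the methoxy group on C8 gaining full overlap between the lone pairs of O2 and the antibonding orbital of the C8-O11 bond, and judged that leaving the chair would weaken this stabilisation. Eclipsing along the ring bonds was counted as the main cost of a twist-boat, eased slightly by the oxygen in the ring, while the equatorial groups lost their tidy staggered arrangement. The forecaster also pictured the hydroxyl groups at O3 and O6 and the ether O7 as a chain of weak hydrogen bonds that the motion would distort. Against this, the acidic sulfate hydroxyl on the arm at C5 seemed able to rotate with the ring and keep a bond to O3 or O2 in both forms, which partly offset the penalty. The top of the barrier was pictured as a half-chair or envelope, with several ring torsions pushed toward zero and hydrogen bonds stretched before they reformed.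

Now turn to the calculation. The potential approximates ωB97M-V with def2-TZVPD. Here is how to take its energies. Values are gas-phase electronic energy, measured from the first minimum. The path passes a saddle point 9.0 kcal/mol above the start. The barrier comes from a single starting conformer. For the barrier the forecast stood at 10.5 kcal/mol, 1.5 kcal/mol too high. The end lies 5.4 kcal/mol above the start, which leaves a barrier of 3.6 kcal/mol for the way back. The guess for end minus start, 6.5 kcal/mol, came out 1.1 kcal/mol too high. The total pucker of the ring moves from 0.57 Å through 0.66 Å at the top of the barrier to 0.78 Å. Now look along the ring edge, where H6 sits on O6 at C4 and O7 sits on the adjacent C10. The contact H6···O7 measures 2.3 Å at the top of the barrier, against 2.4 Å in the chair and 2.8 Å in the twist-boat. For this contact, the guess that hydrogen bonds would stretch at the top and then reform did not hold. C10-O7 turns as well on the way. This is the first leg of a ring inversion; the way on to the other chair was not computed.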